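Which bonds change in the step below, and how high is its barrier?

The reactant `O=[C:2]1[CH2:7][C@:6](c2ccccc2)(c2cccnc2)[O:9]1` carries a phenyl ring and a pyridine ring on C6, the pyridine ring being bound through a carbon that stands one ring atom away from its nitrogen. C6 also holds O9 and C7, and C7 is a methylene carbon with two hydrogens. C2 is the carbonyl carbon: it is bonded to C7, to O9 and, by a double bond, to an oxygen outside the ring. The ring has four members: C2, C7, C6 and O9. With four different groups on it, C6 is a stereocentre as drawn. The step as drawn is `O=[C:2]1[CH2:7][C@:6](c2ccccc2)(c2cccnc2)[O:9]1>>O=[C:2]=[O:9].c1ccc([C:6](c2cccnc2)=[CH2:7])cc1`. As drawn, from left to right, this step is a loss of carbon dioxide from a beta-lactone ([2+2] cycloreversion to an alkene).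

Two bonds of the ring break: C7-C2 and C6-O9. The other two bonds of the ring remain. C7-C6 rises to a double bond, and O9-C2 rises to a double bond. The drawn structures show no bond forming between atoms that were previously unconnected, and the phenyl ring, the pyridine ring and the hydrogens on C7 stand outside the list of changing bonds. The four-membered ring is gone in the products, which are two separate molecules. In carbon dioxide `O=[C:2]=[O:9]`, C2 bears two double bonds, one of them new, to O9. In the alkene `[CH2:7]=[C:6](c1ccccc1)c1cccnc1`, the new double bond joins C6, which bears the two aryl rings and is no longer a stereocentre, to C7, now a terminal methylene.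

Counted from the reactant at its lowest located minimum: electronic energies, gas phase, geometries from B3LYP-D3(BJ)/def2-SVP throughout. The barrier of this step: 34.8 kcal/mol at M06-2X/def2-TZVP; 34.9 kcal/mol at ωB97M-V/def2-TZVP; the move, +0.1 kcal/mol. The 166 steps of its class computed alike show -0.6 kcal/mol in the median for that change, eight of ten between -1.2 kcal/mol and 0.0 kcal/mol: this step lies over the upper end of that span. Add the class's median to a barrier at M06-2X/def2-TZVP: in eight of ten or more of these steps the sum lay within 0.6 kcal/mol of the barrier at ωB97M-V/def2-TZVP; on a next step of the class allow for as much. For this step the sum is 34.2 kcal/mol and the barrier at ωB97M-V/def2-TZVP 34.9 kcal/mol: 0.7 kcal/mol apart, outside the allowance.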